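`Fc1ccc([C:6]#[N+:7][O-:3])cc1.C/[CH:8]=[CH:9]/C>>C[C@@H:8]1[C:6](c2ccc(F)cc2)=[N:7][O:3][C@H:9]1C`

`Fc1ccc([C:6]#[N+:7][O-:3])cc1.C/[CH:8]=[CH:9]/C(F)(F)F>>C[C@@H:8]1[C:6](c2ccc(F)cc2)=[N:7][O:3][C@H:9]1C(F)(F)F`

As drawn, from left to right, either reaction is a 1,3-dipolar cycloaddition of a nitrile oxide to an alkene.

Both the methyl member and the trifluoromethyl member use the same nitrile oxide. In this molecule a para-fluorophenyl ring is bonded to C6, C6 is triply bonded to N7, and N7 is bonded to O3; N7 bears the positive formal charge and O3 the negative one. The partner in each member is an alkene with the double bond C8-C9 and its two substituents trans; C8 carries a methyl group in both. Two new bonds form, C6-C8 and O3-C9, so the two ends of the dipole are joined to the two alkene carbons. In the same step C8-C9 drops to a single bond, and C6-N7, triple in the reactant, is drawn as a double bond in the product. No bond breaks in the drawing: every atom of the reactants remains connected in the product. The one changed group stands on C9: a methyl group in the methyl member, a trifluoromethyl group in the trifluoromethyl member. It is bonded directly to an atom of the new bond O3-C9, and its own carbon takes no new bond. Each product is an isoxazoline, a ring of five atoms running O3, N7, C6, C8, C9, with the para-fluorophenyl ring on C6, the methyl group on C8 and the changed group on C9. C8 and C9 are stereocentres in each product.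

Both members' barriers are counted from the separated molecules; the geometries come from B3LYP-D3(BJ)/def2-SVP for both levels; at 1.0 kcal/mol or less a gap counts as too close to call; the barriers are given in electronic energy, in the gas phase. The methyl member comes to a barrier of 9.9 kcal/mol at B3LYP-D3(BJ)/def2-SVP, the trifluoromethyl member to one of 10.2 kcal/mol: 0.3 kcal/mol apart, and so too close to call. The methyl member's barrier stands at 12.5 kcal/mol and the trifluoromethyl member's at 13.7 kcal/mol at B3LYP-D3(BJ)/def2-TZVP, a gap of 1.2 kcal/mol with the methyl member as the lower. The change from B3LYP-D3(BJ)/def2-SVP to B3LYP-D3(BJ)/def2-TZVP moves the methyl member's barrier by +2.6 kcal/mol and the trifluoromethyl member's by +3.5 kcal/mol; the trifluoromethyl member's barrier less the methyl member's makes a gap of +0.3 kcal/mol before the change and of +1.2 kcal/mol after, a move of 0.9 kcal/mol. Among 781 counted pairs that 884 reactions of the class form, a barrier's move has a median size of 2.8 kcal/mol, a gap's move one of 0.3 kcal/mol, and eight of ten gaps move by no more than 0.7 kcal/mol; the order that is called at B3LYP-D3(BJ)/def2-SVP, in 445 pairs, stands at B3LYP-D3(BJ)/def2-TZVP in 378, is turned round in none and is too close to call in 67; this pair is among those counted. Where a further pair of the class comes in, the gap at B3LYP-D3(BJ)/def2-SVP stands for the gap at B3LYP-D3(BJ)/def2-TZVP, give or take 0.7 kcal/mol in eight cases of ten; against a gap's 0.3 kcal/mol, a barrier's own median move is 2.8 kcal/mol: twice as much or more; how true either level is lies outside these numbers. For this pair the gap's move is 0.9 kcal/mol: beyond the 0.7 kcal/mol that covers eight cases of ten; too close to call at B3LYP-D3(BJ)/def2-SVP, the pair's order is called at B3LYP-D3(BJ)/def2-TZVP: the methyl member has the lower barrier.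

How often such an estimate holds was counted on some computed cases of the class; for further cases it may hold less often.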